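Let us put on the board what the forecaster could see, and what not. It had the two drawn structures, the list of bonds that change, the level and the medium. It had no energy, no length and no charge from the calculation. The reaction as drawn is `CC[S-:1].CO[CH2:6][Br:7]>>CC[S:1][CH2:6]OC.[Br-:7]`. To fix names, partner A is `CC[S-:1]`, which bears S1, and partner B is `CO[CH2:6][Br:7]`, which bears C6 and Br7. On the drawn structures S1 carries a formal negative charge, and C6 is a methylene carbon bonded to the ether oxygen on one side and to Br7 on the other. S1-C6 forms and C6-Br7 breaks, and bromide leaves with the charge.

Now the reasoning from the structures alone. The forecaster pictured a substitution in which sulfur comes in opposite to the bromine. The forecaster reasoned that the lone pair of the ether oxygen would support positive charge building on the carbon as bromide departs. It reasoned that this help should stretch the bond to bromine further than in a plain displacement. The forecaster judged the polarizable thiolate and the bromide leaving group to be a good pairing, so that the barrier should come out low. It thought that the polar medium would take back some of this ease, but that the oxygen would still keep the climb from the complex small. The forecaster assumed a strong release of energy, which should pull the saddle point toward the reactant side. It argued that the oxygen support would pull the other way, toward a stretched bond to bromine. The forecaster concluded that the sulfur-carbon contact should be long, that the carbon-bromine bond should be stretched, and that the transition state would be central.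

We turn to the calculation, and we begin with geometry. How close has the sulfur come at the saddle point? The optimised structure shows an S1-C6 distance of 3.08 Å at the transition state, against an S1-C6 distance of 1.84 Å at the product end of the path. For that contact, the blind forecast of 2.60 Å for S1-C6 at the transition state came out 0.48 Å too short. Next we look at the leaving group. Here we have a C6-Br7 distance of 2.38 Å, and we set it beside a C6-Br7 distance of 2.09 Å at the reactant end of the path. The blind forecast of 2.42 Å for C6-Br7 at the transition state came out 0.04 Å too long, which counts as a hit. The line of attack is worth a glance too: the three reacting atoms make an angle S1-C6-Br7 of 156° at the transition state, and the structure carries a single imaginary frequency of 196i cm-1.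

How far along are the two bonds in electronic terms? We need a convention before we write anything: by bond order is meant the Wiberg bond order in the IAO basis, by charge the IAO charge, at B3LYP-D3(BJ)/ma-def2-SVP (with p functions on hydrogen). With that fixed, S1-C6 stands at 11% of its change in bond order at the transition state, and C6-Br7 stands at 37% of its change in bond order. Over the pair, on average the two forming and breaking bonds stand at 24% of their change in bond order. The bromine goes from Br7 with a charge of -0.27 e at the reactant end of the path to Br7 with a charge of -0.55 e at the transition state. Between the two molecules, partner A has given up 0.13 e of charge at the transition state. As to where the saddle point lies along the path, the blind forecast that the transition state would be central does not hold: this is an early transition state.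

That leaves the energies, and again a convention comes before the numbers: the level is ωB97M-V/def2-TZVP//B3LYP-D3(BJ)/ma-def2-SVP (with p functions on hydrogen) in a conductor-like polarizable continuum model of acetonitrile and the energies are given in electronic energy, unless something else is named; a barrier is counted from the complex of the two partners; the geometries were optimised in that medium too. We split the climb from the separated molecules into its parts, and the 0.0 kcal/mol of electronic energy to distort partner A, the 3.9 kcal/mol of electronic energy to distort partner B and the electronic interaction energy of -5.2 kcal/mol between them add up to the barrier of -1.3 kcal/mol in electronic energy above the separated molecules at B3LYP-D3(BJ)/ma-def2-SVP (with p functions on hydrogen) in a conductor-like polarizable continuum model of acetonitrile. Across the whole step the path ends with a reaction energy of -37.1 kcal/mol in electronic energy between the minima at the two ends of the path at ωB97M-V/def2-TZVP//B3LYP-D3(BJ)/ma-def2-SVP (with p functions on hydrogen) in a conductor-like polarizable continuum model of acetonitrile. What we were asked for is the height from the complex, and the calculation puts it at a 4.7 kcal/mol barrier in electronic energy above the complex of the two partners at ωB97M-V/def2-TZVP//B3LYP-D3(BJ)/ma-def2-SVP (with p functions on hydrogen) in a conductor-like polarizable continuum model of acetonitrile. On this height, the blind forecast of 11.0 kcal/mol for the barrier in electronic energy above the complex of the two partners at ωB97M-V/def2-TZVP//B3LYP-D3(BJ)/ma-def2-SVP (with p functions on hydrogen) in a conductor-like polarizable continuum model of acetonitrile came out 6.3 kcal/mol too high.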